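Look at the step as drawn: `C/[CH:3]=[C:1](F)/[CH:6]=[CH:9]\[CH3:2]>>C[CH2:3]/[C:1](F)=[CH:6]\[CH:9]=[CH2:2]`. What sits on the reacting atoms? H2 starts on C2, the carbon of a methyl group attached to C9. Its destination, C3, carries a methyl group of its own and one hydrogen, and it stands next to C1, which bears the fluorine. Between C1 and C9 lies C6, with one hydrogen. You can read the bookkeeping straight from the two sides: H2-C2 breaks, H2-C3 forms, C1-C3 drops to a single bond, C6-C1 rises to a double bond, C9-C6 drops to a single bond and C2-C9 rises to a double bond.

The step drawn here, read from left to right, is a [1,5]-sigmatropic hydrogen shift.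

Two questions stay open. How high is the barrier of this step, and when somebody quotes "the barrier", which number do they mean? We need a convention before any figure: unless something else is named, an energy here is an electronic energy at ωB97M-V/def2-TZVP on geometries from B3LYP-D3(BJ)/def2-SVP in the gas phase and a barrier is counted from the reactant at its lowest located minimum. For our saddle point, the calculation gives a 39.6 kcal/mol barrier at ωB97M-V/def2-TZVP//B3LYP-D3(BJ)/def2-SVP in the gas phase, in electronic energy, above the reactant at its lowest located minimum.

Is that the whole answer? One saddle point can carry several correct numbers, so let us walk along the ladder of energies. What happens when the vibrations enter? The first rung is a 37.0 kcal/mol barrier at ωB97M-V/def2-TZVP//B3LYP-D3(BJ)/def2-SVP in the gas phase, in electronic energy with zero-point energy, above the reactant at its lowest located minimum. Next on the ladder stands a 36.2 kcal/mol barrier at ωB97M-V/def2-TZVP//B3LYP-D3(BJ)/def2-SVP in the gas phase, in enthalpy, above the reactant at its lowest located minimum.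

The free energy of activation is the free energy of the saddle point minus that of the reactant, the quantity that enters the rate constant of transition state theory. Here the computed value is a 38.4 kcal/mol barrier at ωB97M-V/def2-TZVP//B3LYP-D3(BJ)/def2-SVP in the gas phase, in free energy (harmonic, 1 atm), above the reactant at its lowest located minimum. With the other standard state, you have a 38.4 kcal/mol barrier at ωB97M-V/def2-TZVP//B3LYP-D3(BJ)/def2-SVP in the gas phase, in free energy (harmonic, 1 M), above the reactant at its lowest located minimum. Then comes a 38.0 kcal/mol barrier at ωB97M-V/def2-TZVP//B3LYP-D3(BJ)/def2-SVP in the gas phase, in free energy (low modes after Grimme, 1 atm), above the reactant at its lowest located minimum. The top rung is a 38.0 kcal/mol barrier at ωB97M-V/def2-TZVP//B3LYP-D3(BJ)/def2-SVP in the gas phase, in free energy (low modes after Grimme, 1 M), above the reactant at its lowest located minimum.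

What if you keep the structures and change the method? Keeping the structures of the saddle point and of the minima on both sides as B3LYP-D3(BJ)/def2-SVP gave them, the barrier in electronic energy above the reactant at its lowest located minimum in the gas phase is 37.4 kcal/mol at B3LYP-D3(BJ)/def2-SVP, 40.3 kcal/mol at M06-2X/6-31G(d), 35.9 kcal/mol at PBE0-D3(BJ)/def2-TZVP, 39.0 kcal/mol at ωB97X-D/6-311+G(d,p) and 39.6 kcal/mol at ωB97M-V/def2-TZVP. Now take the shifts one at a time. For the first of the three, set against B3LYP-D3(BJ)/def2-SVP, M06-2X/6-31G(d)//B3LYP-D3(BJ)/def2-SVP raises the barrier, counted from the reactant at its lowest located minimum, by 2.9 kcal/mol; both barriers are in electronic energy in the gas phase. In the second case, set against B3LYP-D3(BJ)/def2-SVP, PBE0-D3(BJ)/def2-TZVP//B3LYP-D3(BJ)/def2-SVP lowers the barrier, counted from the reactant at its lowest located minimum, by 1.5 kcal/mol; both barriers are in electronic energy in the gas phase. And in the third, set against B3LYP-D3(BJ)/def2-SVP, ωB97X-D/6-311+G(d,p)//B3LYP-D3(BJ)/def2-SVP raises the barrier, counted from the reactant at its lowest located minimum, by 1.6 kcal/mol; both barriers are in electronic energy in the gas phase.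

Where does the step lead? The path ends with a 2.5 kcal/mol reaction energy at B3LYP-D3(BJ)/def2-SVP in the gas phase, in electronic energy, between the minima at the two ends of the path. The calculation closes on a 2.1 kcal/mol reaction energy at ωB97M-V/def2-TZVP//B3LYP-D3(BJ)/def2-SVP in the gas phase, in electronic energy, between the minima at the two ends of the path.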